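As drawn, the step is `COc1cccc[c:2]1-[c:8]1[n:4][o:1][c:9](=O)[o:3]1>>COc1cccc[c:2]1[N:4]=[C:8]=[O:3].O=[C:9]=[O:1]`. Note to self: go through the left side group by group. C2 is the aryl carbon that carries the heterocycle, and the ring carbon right next to it bears the methoxy group. C8 is the heterocycle carbon joined to C2. Going round the five-membered ring from C8, the atoms are N4, O1, C9 and O3, and O3 closes back onto C8. So the ring holds one nitrogen, two oxygens and two carbons, and the nitrogen and one oxygen are directly bonded as N4-O1. C9 is the carbonyl carbon, with an unlabelled oxygen doubly bonded to it outside the ring. N4 bears nothing outside the ring.

Now the right side. C2 is bonded to N4, N4 is doubly bonded to C8, and C8 is doubly bonded to O3: this is the isocyanate `COc1ccccc1N=C=O`. The methoxy group and the other aryl carbons carry no label and look the same on both sides. C9 leaves with O1 and its unlabelled oxygen as carbon dioxide, `O=C=O`.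

Comparing the two sides gives the list of changes. The aryl group passes from carbon to the neighbouring nitrogen: C2-N4 forms and C2-C8 breaks. The ring opens at two places: N4-O1 breaks and C9-O3 breaks. C8-O3 rises to a double bond, and so does O1-C9. That makes one bond formed and three broken in this one step, and the whole heterocycle is taken apart.

Each number in a solvent rests on single points at the gas-phase geometries, in electronic energy at B3LYP-D3(BJ)/def2-SVP, and is set against the gas phase; the barrier is counted from the minimum at the reactant end of the path; up to 0.5 kcal/mol counts as about the same. The calculation gives this step a barrier of 38.4 kcal/mol in the gas phase. The conductor-like model lowers the barrier by 1.5 kcal/mol in acetonitrile and lowers it by 0.7 kcal/mol in toluene. SMD lowers the barrier by 1.7 kcal/mol in acetonitrile and lowers it by 0.7 kcal/mol in toluene. Which of the two continuum models is used, the conductor-like one or SMD, moves the barrier by no more than 0.5 kcal/mol for either solvent. Charges are IAO charges. As drawn, the labelled atoms are C2 of the aryl ring and C8, N4, O1, C9 and O3 of the heterocycle: C2-N4 forms, C2-C8, N4-O1 and C9-O3 break, and C8-O3 and O1-C9 each rise to a double bond. Signs aside, the labelled atoms bear 0.35 e more charge at the transition state than at the reactant end of the path. Of every 100 steps computed alike whose labelled atoms bear over 0.10 e more charge, signs aside, at the transition state, acetonitrile in the conductor-like model lowers the barrier in 71, leaves it about the same in 20 and raises it in 9: this step is one of the 71 with the lower barrier; in SMD acetonitrile lowers this step's barrier.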